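`CC(=O)O[C:3]1=[C:2](Cl)[C:10](=[O:5])[C:4](=[O:8])[O:9]1`

Which of the bonds O9-C4, C4-C10, O9-C3, C2-C3, C10-C2 and C4-O8 are broken, and which of them change order, in `CC(=O)O[C:3]1=[C:2](Cl)[C:10](=[O:5])[C:4](=[O:8])[O:9]1>>CC(=O)O[C:3]([C:2](Cl)=[C:10]=[O:5])=[O:9].[C-:4]#[O+:8]`?

As drawn, from left to right, this step is a loss of carbon monoxide from a furan-2,3-dione to an alpha-oxoketene.

What does the reactant hold at these atoms? `CC(=O)O[C:3]1=[C:2](Cl)[C:10](=[O:5])[C:4](=[O:8])[O:9]1` is a ring of five atoms: four carbons, C3, C2, C10 and C4, and one oxygen, O9. C3 and C2 are joined by a double bond. C3 also bears the acetyloxy group through that group's own oxygen, and C2 bears a chlorine atom. C10 carries the ketone oxygen O5. C4 carries the carbonyl oxygen O8 and closes the ring through O9, which makes it the carbonyl carbon of a cyclic ester.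

Which bonds break? Two do, O9-C4 and C4-C10. Both are ring bonds and both end at C4, and with them the ring opens. C4 departs with O8 as the small product, `[C-]#[O+]`.

What is new in the large product? `CC(=O)O[C:3](=[O:9])[C:2](Cl)=[C:10]=[O:5]` is an open chain. O9-C3 rises to a double bond, which gives C3 a carbonyl oxygen beside the acetyloxy group. C2-C3 drops to a single bond. C10-C2 rises to a double bond, and C10-O5 is drawn double on both sides of the arrow, so C10 now stands between C2 and O5 as the central carbon of the ketene unit. The chlorine atom stays on C2.

What becomes of the departing pair? C4-O8 rises to a triple bond, drawn with a negative formal charge on C4 and a positive one on O8.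

Barriers from the reactant at its lowest located minimum, in electronic energy, in the gas phase, on geometries optimised at B3LYP-D3(BJ)/def2-SVP.

This step's barrier reads 22.8 kcal/mol at B3LYP-D3(BJ)/def2-SVP and 19.6 kcal/mol at B3LYP-D3(BJ)/def2-TZVP, a move by -3.2 kcal/mol.

Among the 219 steps of its class computed alike the median move is -3.4 kcal/mol; between -4.3 kcal/mol and -2.9 kcal/mol lie eight of ten: this step lies inside that span.

A next step of this class computed alike: its barrier at B3LYP-D3(BJ)/def2-SVP plus the class's median, give or take 0.9 kcal/mol, is what to expect at B3LYP-D3(BJ)/def2-TZVP: it held in eight of ten or more of these steps.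

For this step too the sum came within the allowance: 19.4 kcal/mol, 0.2 kcal/mol from its barrier at B3LYP-D3(BJ)/def2-TZVP.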